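`[O:3]=[CH:2][NH:4][CH3:9]`

C9-O3 has to form and C9-N4 has to break in `[O:3]=[CH:2][NH:4][CH3:9]>>[H]/[N:4]=[CH:2]/[O:3][CH3:9]`. A class here gathers steps in which the same bonds change; in this step a carbon-oxygen bond forms, a carbon-nitrogen bond breaks, a carbon-nitrogen single bond becomes a double bond and a carbon-oxygen double bond becomes a single bond; its fellow members are steps that start from one molecule, from two public data sets, recomputed here. Membership goes by the changing bonds and by which of them share an atom, not by what else the molecule bears; the largest member has 10 non-hydrogen atoms. The reactant is a formamide whose nitrogen bears a methyl group, four non-hydrogen atoms in all, each of them a reacting atom. C2 is the formyl carbon: it bears one hydrogen, a double bond to O3 and a single bond to N4. O3 is terminal and bears nothing else. N4 bears one hydrogen and the methyl carbon C9, which has three hydrogens of its own. The methyl group is what moves in this step, from N4 across to O3, the oxygen joined to C2. It is a shift within one molecule, with no partner and no second reagent drawn. At the saddle point C9, N4, C2 and O3 form a ring of four atoms. The product is methyl formimidate, in which C9-O3 is the new bond, N4-C2 rises to a double bond and C2-O3 drops to a single bond. O3 now bears the methyl group, and N4 bears one hydrogen beside its double bond to C2. Electronic energies in the gas phase, barriers from the minimum at the reactant end of the path; both levels on geometries from B3LYP-D3(BJ)/def2-SVP. At B3LYP-D3(BJ)/def2-SVP this step's barrier is 74.7 kcal/mol, at ωB97M-V/def2-TZVP 74.6 kcal/mol: a move by -0.1 kcal/mol. Of its class 122 steps are computed alike: for them that move has a median of -1.3 kcal/mol, and eight of ten lie between -2.6 kcal/mol and +2.0 kcal/mol: this step lies inside that span. The class's median move, -1.3 kcal/mol, is smaller than the allowance, so it is the allowance that counts; take the barrier at B3LYP-D3(BJ)/def2-SVP of a next step computed alike and add the median of its class; the barrier at ωB97M-V/def2-TZVP should lie within 3.3 kcal/mol of that: the sum lay that near in eight of ten or more of the steps counted. Left as it stands, this step's 74.7 kcal/mol at B3LYP-D3(BJ)/def2-SVP lies 0.1 kcal/mol from its barrier at ωB97M-V/def2-TZVP; the class's median added gives a sum of 73.4 kcal/mol, 1.2 kcal/mol away: within the allowance; for this one step adding the median widens the miss. This step belongs to the 122 steps counted.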